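Notes to self: an amide carbonyl meets a vinyl imine. The forecaster pictured a four-center exchange, with the vinyl group passing from nitrogen to oxygen across the amide carbonyl.

First the drawn structures. Partner A is `C[C:2](N)=[O:7]`, which bears C2 and O7, and partner B is `C=[CH:4][N:6]=C`, which bears C4 and N6. C2 is the carbonyl carbon, with the methyl group and the amino group on it, and O7 is its oxygen. C4 is the vinyl carbon on N6, and N6 has a double bond to a methylene end. Two bonds form, C2-N6 and O7-C4. C4-N6 breaks, and C2-O7 drops to a single bond. C2, N6, C4 and O7 are the reacting atoms, and they make a ring of four atoms at the transition state. In the product C2 carries four single bonds: to the methyl group, the amino group, N6 and O7.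

Now the forecast. The forecaster reasoned that a four-membered cyclic transition state should be orbital-poor, and that this should add to the barrier. The forecaster judged C4-N6 to be a strong bond to give up. The new O7-C4 bond was expected to join a poor nucleophile to a poor electrophile. The amide nitrogen should donate into the carbonyl and make C2 less electrophilic, and that should slow the attack by N6. Trading the carbonyl double bond and the nitrogen-vinyl bond for two single bonds should leave the step clearly uphill. That should put the transition state late, on the product side. The forecaster expected near-equal lengths for O7-C4 and C4-N6, with the breaking bond stretched well beyond its equilibrium length.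

Now the calculation. What follows is electronic energy at M06-2X/def2-TZVP on geometries from B3LYP-D3(BJ)/def2-SVP in the gas phase wherever nothing else is named, with each barrier counted from the separated molecules. How high is the saddle point? With the saddle point and the minima on both sides kept as optimised at B3LYP-D3(BJ)/def2-SVP, the barrier in electronic energy above the separated molecules in the gas phase comes to 64.3 kcal/mol at B3LYP-D3(BJ)/def2-SVP, 63.6 kcal/mol at ωB97M-V/def2-TZVP and 64.2 kcal/mol at M06-2X/def2-TZVP. The blind forecast of 48.0 kcal/mol for the barrier in electronic energy above the separated molecules at M06-2X/def2-TZVP//B3LYP-D3(BJ)/def2-SVP in the gas phase came out 16.2 kcal/mol too low.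

How is that climb shared out between the partners? The 37.6 kcal/mol of electronic energy to distort partner A, the 44.5 kcal/mol of electronic energy to distort partner B and the electronic interaction energy of -17.8 kcal/mol between them add up to the barrier of 64.3 kcal/mol in electronic energy above the separated molecules at B3LYP-D3(BJ)/def2-SVP in the gas phase.

Next, the frontier orbitals. Partner A has the HOMO of partner A at -6.8 eV at B3LYP-D3(BJ)/def2-SVP and the LUMO of partner A at 0.8 eV at B3LYP-D3(BJ)/def2-SVP. Partner B has the HOMO of partner B at -6.5 eV at B3LYP-D3(BJ)/def2-SVP and the LUMO of partner B at -1.1 eV at B3LYP-D3(BJ)/def2-SVP. The gap from the HOMO of partner B to the LUMO of partner A at B3LYP-D3(BJ)/def2-SVP, 7.4 eV, is larger than the gap from the HOMO of partner A to the LUMO of partner B at B3LYP-D3(BJ)/def2-SVP, 5.7 eV.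

Where does the charge go? The charges are IAO charges and the bond orders are of Wiberg's kind, in the IAO basis, at B3LYP-D3(BJ)/def2-SVP. Partner A has taken up 0.10 e of charge at the transition state, and partner B has given up 0.10 e of charge at the transition state. Atom by atom on partner B, N6 has a charge of -0.24 e on N6 at the reactant end of the path and a charge of -0.08 e on N6 at the transition state. Its neighbour C4 has a charge of -0.04 e on C4 at the reactant end of the path and a charge of 0.10 e on C4 at the transition state.

On to the ring itself, bond by bond. For C2-N6, one of the two new bonds, the optimised structure has a C2-N6 distance of 1.54 Å and a C2-N6 distance of 1.48 Å at the product end of the path. The bond that breaks, C4-N6, comes with a C4-N6 distance of 1.40 Å at the reactant end of the path and a C4-N6 distance of 1.64 Å at the transition state. The forecast of 1.95 Å for C4-N6 came out 0.31 Å too long. The other new bond, O7-C4, comes with an O7-C4 distance of 1.36 Å at the product end of the path and an O7-C4 distance of 1.68 Å at the transition state. The forecast of 1.95 Å for O7-C4 came out 0.27 Å too long.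

How far has each bond come at the saddle point? The ring carries a C2-N6 bond order of 0.79, an O7-C4 bond order of 0.58 and a C4-N6 bond order of 0.68. The old carbonyl bond comes in with a C2-O7 bond order of 1.02. C2-N6 stands at 84% of its change in bond order. O7-C4 stands at 56% of its change in bond order. C4-N6 stands at 39% of its change in bond order. Along the path C2-N6 changes before O7-C4, and along the path C4-N6 lags behind C2-N6. On average the three forming and breaking bonds stand at 60% of their change in bond order at the transition state. The blind forecast that the transition state would be late does not hold: this is a central transition state.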